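Look at the alkyne first, `C1COC(C[C:2]#[CH:9])O1`. C9 is the end carbon and still carries its hydrogen. C2 is the inner carbon, and a methylene links it to the acetal carbon of a five-membered ring with two oxygens. The partner, `C1CO[BH:4]O1`, has its boron in a five-membered ring too, with an oxygen on each side of it and H4 as its one other substituent. Put the two side by side and the step reads `C1COC(C[C:2]#[CH:9])O1.C1CO[BH:4]O1>>C1COC(C[C:2](=[CH2:9])[B:4]2OCCO2)O1`. Boron ends up on C2 and the former H4 on C9. So C2-B4 and C9-H4 form, B4-H4 breaks, and C2-C9 is drawn triple on the left and double on the right.

The step drawn here, read from left to right, is a hydroboration of an alkyne by a free monomeric borane, boron and hydrogen adding to one side over four centres.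

The saddle point and the minima on both sides were optimised once, at B3LYP-D3(BJ)/def2-SVP. Every other level here is a single point on those same structures. For someone picking a number to quote, the questions are plain. How far does the barrier differ from one level to the next? And what about the reaction energy? The level is B3LYP-D3(BJ)/def2-SVP in the gas phase, the energies are given in electronic energy and a barrier is counted from the separated molecules, unless something else is named.

Take the shifts one level name after another. Staying with the same family of names, with B3LYP-D3(BJ)/def2-SVP as the reference, B3LYP/6-31G(d)//B3LYP-D3(BJ)/def2-SVP gives a barrier, counted from the separated molecules, that is 9.6 kcal/mol higher, in electronic energy in the gas phase. Turning to the next pair of names, with B3LYP-D3(BJ)/def2-SVP as the reference, PBE0-D3(BJ)/def2-SVP//B3LYP-D3(BJ)/def2-SVP gives a barrier, counted from the separated molecules, that is 6.1 kcal/mol lower, in electronic energy in the gas phase. For the second of that pair, with B3LYP-D3(BJ)/def2-SVP as the reference, PBE0-D3(BJ)/def2-TZVP//B3LYP-D3(BJ)/def2-SVP moves the barrier, counted from the separated molecules, by no more than 0.2 kcal/mol, in electronic energy in the gas phase: the two values count as about the same. Two names remain. For the first of them, with B3LYP-D3(BJ)/def2-SVP as the reference, M06-2X/def2-TZVP//B3LYP-D3(BJ)/def2-SVP gives a barrier, counted from the separated molecules, that is 5.5 kcal/mol higher, in electronic energy in the gas phase. To close the round, with B3LYP-D3(BJ)/def2-SVP as the reference, ωB97X-D/6-311+G(d,p)//B3LYP-D3(BJ)/def2-SVP gives a barrier, counted from the separated molecules, that is 3.9 kcal/mol higher, in electronic energy in the gas phase.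

Now the barriers themselves, in the same order. The geometry's own level gives a 28.4 kcal/mol barrier above the separated molecules, in electronic energy at B3LYP-D3(BJ)/def2-SVP in the gas phase. Next in line comes a 38.0 kcal/mol barrier above the separated molecules, in electronic energy at B3LYP/6-31G(d)//B3LYP-D3(BJ)/def2-SVP in the gas phase. The pair after that opens with a 22.3 kcal/mol barrier above the separated molecules, in electronic energy at PBE0-D3(BJ)/def2-SVP//B3LYP-D3(BJ)/def2-SVP in the gas phase. Its partner shows a 28.6 kcal/mol barrier above the separated molecules, in electronic energy at PBE0-D3(BJ)/def2-TZVP//B3LYP-D3(BJ)/def2-SVP in the gas phase. Then comes a 33.9 kcal/mol barrier above the separated molecules, in electronic energy at M06-2X/def2-TZVP//B3LYP-D3(BJ)/def2-SVP in the gas phase. The round closes with a 32.3 kcal/mol barrier above the separated molecules, in electronic energy at ωB97X-D/6-311+G(d,p)//B3LYP-D3(BJ)/def2-SVP in the gas phase.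

That leaves the two ends of the path, starting materials against product. In the same order, the geometry's own level returns a reaction energy that comes to -54.3 kcal/mol between the separate, relaxed molecules of the two sides, in electronic energy at B3LYP-D3(BJ)/def2-SVP in the gas phase. The next entry is a reaction energy that comes to -46.5 kcal/mol between the separate, relaxed molecules of the two sides, in electronic energy at B3LYP/6-31G(d)//B3LYP-D3(BJ)/def2-SVP in the gas phase. The pair of names after it opens with a reaction energy that comes to -58.3 kcal/mol between the separate, relaxed molecules of the two sides, in electronic energy at PBE0-D3(BJ)/def2-SVP//B3LYP-D3(BJ)/def2-SVP in the gas phase. Its partner shows a reaction energy that comes to -52.4 kcal/mol between the separate, relaxed molecules of the two sides, in electronic energy at PBE0-D3(BJ)/def2-TZVP//B3LYP-D3(BJ)/def2-SVP in the gas phase. Then comes a reaction energy that comes to -47.3 kcal/mol between the separate, relaxed molecules of the two sides, in electronic energy at M06-2X/def2-TZVP//B3LYP-D3(BJ)/def2-SVP in the gas phase. The round ends with a reaction energy that comes to -51.0 kcal/mol between the separate, relaxed molecules of the two sides, in electronic energy at ωB97X-D/6-311+G(d,p)//B3LYP-D3(BJ)/def2-SVP in the gas phase.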